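Let us read off the board which groups sit on the reacting atoms in `O=C1CC[N+:9](=[CH2:5])[N-:2]1.C/[CH:6]=[CH:4]\OC(F)(F)F>>C[C@@H:6]1[N:2]2C(=O)CC[N:9]2[CH2:5][C@@H:4]1OC(F)(F)F`. C5 is a methylene end, double-bonded to N9, and N9 carries the formal positive charge. N2 carries the formal negative charge, is bonded to N9, and has the ring carbonyl group right next to it. The ring that holds this pair of nitrogens has five members. In the other partner we have a carbon-carbon double bond, with the trifluoromethoxy group on C4 and the methyl group on C6. The step drawn here, read from left to right, is a 1,3-dipolar cycloaddition of an azomethine imine to an alkene.

Now we compare the two sides of the drawing. C5-C4 forms and N2-C6 forms. C5-N9 drops to a single bond, and C4-C6 drops to a single bond. N9 and N2 stay bonded to each other, and on the right side their formal charges are gone. C4 keeps the trifluoromethoxy group and C6 keeps the methyl group, and each of these two carbons is a stereocentre in the structure drawn on the right. C5 now stands between N9 and C4 as a methylene group. The drawing gives us the bonds; it leaves open the heights and the places along the path.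

We want numbers for those. For everything that comes now, the level is B3LYP-D3(BJ)/def2-SVP in the gas phase, the energies are given in electronic energy and a barrier is counted from the complex of the two partners, unless something else is named. Also, by bond order is meant the Wiberg bond order in the IAO basis, by charge the IAO charge.

Let us follow the path from the reactant end: which distances and bond orders do C5-C4 and N2-C6 show? 3% of the way along the stretch of the path in which the bonds change, the electronic energy at B3LYP-D3(BJ)/def2-SVP in the gas phase lies 8.3 kcal/mol above the complex of the two partners; C5-C4 measures 2.73 Å (bond order 0.06), N2-C6 measures 2.62 Å (0.05).

Where does the transition state lie on this path? 45% of the stretch of the path in which the bonds change lies before the transition state. How high does it stand? The climb comes out as a 16.2 kcal/mol barrier at B3LYP-D3(BJ)/def2-SVP in the gas phase, in electronic energy, above the complex of the two partners. Right beside it stands an 18.5 kcal/mol barrier at ωB97M-V/def2-TZVP//B3LYP-D3(BJ)/def2-SVP in the gas phase, in electronic energy, above the complex of the two partners. How far have the two forming bonds come at that saddle point? At the transition state the two forming bonds stand, on average, at 35% of their change in bond order; under 40% counts as early and over 60% as late, so it is early; the per cent of the stretch measures something else, the place on the way. The path has a single stage.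

We go back to C5-C4 and N2-C6. 50% of the way along the stretch of the path in which the bonds change, the electronic energy at B3LYP-D3(BJ)/def2-SVP in the gas phase lies 15.7 kcal/mol above the complex of the two partners; C5-C4 measures 2.08 Å (bond order 0.48), N2-C6 measures 2.19 Å (0.35). At 50% of that stretch the path is not yet at its end: the energy there lies 46.7 kcal/mol above the minimum at the product end of the path. The calculation gives a reaction energy of -31.0 kcal/mol at B3LYP-D3(BJ)/def2-SVP in the gas phase, in electronic energy, between the minima at the two ends of the path.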